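A: Here are the structures as drawn, and the groups on the reacting atoms are the place to begin. `[n:8]1cccc2nc(n(C3CCCC3)c12)-c1cc2c(n(C)cc2)cc1.c1c(ccc(c1)[CH2:3][Br:9])F>>C1CCC(C1)n1c2c(ccc[n+:8]2[CH2:3]c2ccc(cc2)F)nc1-c1cc2ccn(c2cc1)C.[Br-:9]` C3 is a methylene carbon bearing Br9 and a para-fluorophenyl ring.

B: And the nitrogen side?

A: The cyclopentyl group sits on a nitrogen of a five-membered ring, and that ring is fused to a six-membered ring. N8 belongs to that six-membered ring and carries no group of its own. The fusion carbon next to N8 bears the nitrogen with the cyclopentyl group. The second ring system, with a methyl group on its nitrogen, is attached to the carbon between the two nitrogens of the five-membered ring.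

B: Which bonds have to change?

A: N8-C3 forms and C3-Br9 breaks, and the products are a cation at N8 and bromide. The change drawn is an SN2 attack on an alkyl halide by the ring nitrogen of a pyridine-type heteroarene.

B: What lengths do those two bonds have at the saddle point?

A: The optimised structure has lengths of 1.97 Å for N8-C3 and 2.63 Å for C3-Br9 at the transition state. For comparison, the calculation gives a C3-Br9 length of 1.97 Å at the reactant end, and also N8-C3 at 1.48 Å at the product end of the path.

B: Is N8 opposite Br9 across C3?

A: Across that carbon we find N8-C3-Br9 at 163° in the transition state.

B: What about the bond orders?

A: GFN2-xTB provided both the charges and the Wiberg bond orders. The saddle point carries N8-C3 with a bond order of 0.37 at the saddle point and C3-Br9 with a bond order of 0.42.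

B: Which partner gives up electrons?

A: The substrate has given up charge at the saddle point, and the fluorobenzyl bromide has taken up charge at the saddle point.

B: How high is the step?

A: The origin of structures and energies is the neural network potential OrbMol v2. The measure is gas-phase free energy (1 atm, 298 K, low modes after Grimme), from the two partners' complex, except where stated. This step has a barrier of 35.3 kcal/mol. The barrier belongs to one starting conformer. The potential imitates ωB97M-V in def2-TZVPD.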